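Both reactions start from the same partner, `C/N=C/CCC#N`, and both make the same two new bonds. The methyl member, with its reacting atoms labelled, is drawn as `C[C:6]#[N+:3][S-:8].C/[N:2]=[CH:1]/CCC#N>>C[C:6]1=[N:3][S:8][C@@H:1](CCC#N)[N:2]1C`. C6-N2 forms and S8-C1 forms in the same step, and the ring that closes holds C6, N3, S8, C1 and N2.

What differs is one group. In `C[C:6]#[N+:3][S-:8]` C6 carries a methyl group, and in `N#CC[C:6]#[N+:3][S-:8]` it carries a cyanomethyl group, with a methylene between the cyano group and C6. The varied group therefore stands directly on a reacting atom, at one end of the new bond C6-N2.

What has to be known? Does this group touch the barrier at all, and in which direction? Does its reach stop at C6, or does it extend to S8-C1, the other new bond?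

The barrier comes before anything else, and an energy means nothing without its convention: the setting, unless another is named: electronic energy, ωB97M-V/def2-TZVP//B3LYP-D3(BJ)/def2-SVP, the gas phase, with a barrier measured from the separated molecules. Between the two reactions, from the cyanomethyl member to the methyl member the barrier in electronic energy above the separated molecules at ωB97M-V/def2-TZVP//B3LYP-D3(BJ)/def2-SVP in the gas phase goes up by 4.7 kcal/mol, from -2.3 kcal/mol to 2.4 kcal/mol.

A barrier alone leaves open what happens at the atoms. Charges and bond changes need a definition too: by bond order is meant the Wiberg bond order in the IAO basis, by charge the IAO charge, at B3LYP-D3(BJ)/def2-SVP. Start at C6, where the group stands. What charge sits on that carbon at each transition state? The methyl member has 0.18 e on C6 at the transition state of the methyl member, and the cyanomethyl member has 0.16 e on C6 at the transition state of the cyanomethyl member.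

Now the new bonds, and the atoms of S8-C1. Have the two members parted there? The two members are about the same in the mean share of their change in bond order that the two forming bonds have made, the charge on S8, the charge on N2 and the charge on C1, all at the transition state.

How evenly do the bonds change? The synchronicity at the transition state of the cyanomethyl member, 0.79, is smaller than that at the transition state of the methyl member, 0.89. And where on the path does the saddle point stand? The transition state is early in both members.

Where does each reaction end? The reaction energy in electronic energy between the separate, relaxed molecules of the two sides at ωB97M-V/def2-TZVP//B3LYP-D3(BJ)/def2-SVP in the gas phase for the cyanomethyl member, -53.9 kcal/mol, is lower than that for the methyl member, -46.8 kcal/mol.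

One check remains for a sceptic: the same pair of barriers at the level of the geometries. The barrier in electronic energy above the separated molecules at B3LYP-D3(BJ)/def2-SVP in the gas phase for the methyl member, -2.0 kcal/mol, is higher than that for the cyanomethyl member, -6.8 kcal/mol.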